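You change one group on a ring, three bonds away from the nitrogen that gives up its hydrogen: what happens to the barrier when a single water molecule carries that hydrogen across to sulfur?

Start with the drawing. Here is the acetyl member as a reaction: `CC(=O)c1cc[nH:4]c(=[S:3])c1.[OH2:1]>>CC(=O)c1cc[n:4]c([SH:3])c1.[OH2:1]`. Its reactant, `CC(=O)c1cc[nH:4]c(=[S:3])c1`, carries a six-membered ring with one nitrogen in it and a sulfur doubly bonded to a ring carbon. What has to happen? H4 sits on N4, S3 carries no hydrogen, and the water brings O1 with H1 on it. Two bonds form, H4-O1 and S3-H1, and two break, H4-N4 and O1-H1. The product `CC(=O)c1cc[n:4]c([SH:3])c1` has its hydrogen on S3 and a bare N4, and the water leaves with H4 in place of H1.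

All seven members share these four changes, on the same labels. What differs? Only the group on the ring carbon three bonds from N4, with one ring atom between that carbon and the carbon bearing S3. Look at the atom through which each group is attached. In the acetyl, trifluoromethyl, tert-butyl, cyano and methyl members it is a carbon; in the methoxy member it is an oxygen; in the nitro member it is a nitrogen. Among the carbon-bound groups, the acetyl and cyano carbons carry multiple bonds, the trifluoromethyl carbon carries three fluorines, and the tert-butyl carbon carries three methyl groups.

How high is the barrier, then? For the numbers that come, unless something else is named, barriers are counted from the separated molecules and given in electronic energy, in a conductor-like polarizable continuum model of water, at ωB97M-V/def2-TZVP//B3LYP-D3(BJ)/ma-def2-SVP (with p functions on hydrogen); the geometries were optimised in that medium too. Set the members side by side in pairs. The barrier in electronic energy above the separated molecules at ωB97M-V/def2-TZVP//B3LYP-D3(BJ)/ma-def2-SVP (with p functions on hydrogen) in a conductor-like polarizable continuum model of water for the acetyl member, 12.7 kcal/mol, is lower than that for the methoxy member, 14.6 kcal/mol. Take a second pair: the barrier in electronic energy above the separated molecules at ωB97M-V/def2-TZVP//B3LYP-D3(BJ)/ma-def2-SVP (with p functions on hydrogen) in a conductor-like polarizable continuum model of water for the tert-butyl member, 14.1 kcal/mol, is higher than that for the trifluoromethyl member, 12.1 kcal/mol. A third pair: the barrier in electronic energy above the separated molecules at ωB97M-V/def2-TZVP//B3LYP-D3(BJ)/ma-def2-SVP (with p functions on hydrogen) in a conductor-like polarizable continuum model of water for the methyl member, 14.1 kcal/mol, is higher than that for the cyano member, 11.5 kcal/mol. The nitro member remains, with an 11.2 kcal/mol barrier in electronic energy above the separated molecules at ωB97M-V/def2-TZVP//B3LYP-D3(BJ)/ma-def2-SVP (with p functions on hydrogen) in a conductor-like polarizable continuum model of water for the nitro member. Across all seven you have a range of 3.4 kcal/mol between the lowest and the highest value of the barrier in electronic energy above the separated molecules at ωB97M-V/def2-TZVP//B3LYP-D3(BJ)/ma-def2-SVP (with p functions on hydrogen) in a conductor-like polarizable continuum model of water in the series.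

What else changes from member to member? Look at the transition state itself. Bond orders are Wiberg bond orders in the IAO basis and charges are IAO charges, at B3LYP-D3(BJ)/ma-def2-SVP (with p functions on hydrogen). Where on the path does it stand? The transition state is late in all seven members. Now take H4 on its way from N4 to O1: H4-N4 and H4-O1 are about equally far along at the transition state of the acetyl member. On the side of H1, at the transition state of the acetyl member, O1-H1 is less advanced than H4-O1.

The bond to read across the series is H4-N4. The optimised structures have H4-N4 at 1.53 Å at the transition state of the acetyl member, H4-N4 at 1.48 Å at the transition state of the methoxy member and H4-N4 at 1.55 Å at the transition state of the trifluoromethyl member. The next two members have H4-N4 at 1.48 Å at the transition state of the tert-butyl member and H4-N4 at 1.56 Å at the transition state of the cyano member. That leaves H4-N4 at 1.49 Å at the transition state of the methyl member and H4-N4 at 1.57 Å at the transition state of the nitro member. Does the H4-N4 distance go along with the barrier?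

Among the seven members, in every pair that differs in both, the lower barrier in electronic energy above the separated molecules at ωB97M-V/def2-TZVP//B3LYP-D3(BJ)/ma-def2-SVP (with p functions on hydrogen) in a conductor-like polarizable continuum model of water goes with the longer H4-N4 distance at the transition state; in one further pair the barrier differs though that distance does not.

Now the charge on O1, the oxygen of the water. The calculation finds O1 with a charge of -0.60 e at the transition state of the acetyl member, O1 with a charge of -0.63 e at the transition state of the methoxy member and O1 with a charge of -0.60 e at the transition state of the trifluoromethyl member. For the next pair you read O1 with a charge of -0.62 e at the transition state of the tert-butyl member and O1 with a charge of -0.59 e at the transition state of the cyano member. The remaining two have O1 with a charge of -0.62 e at the transition state of the methyl member and O1 with a charge of -0.59 e at the transition state of the nitro member. Does the charge on O1 go along with the barrier?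

Among the seven members, in every pair that differs in both, the lower barrier in electronic energy above the separated molecules at ωB97M-V/def2-TZVP//B3LYP-D3(BJ)/ma-def2-SVP (with p functions on hydrogen) in a conductor-like polarizable continuum model of water goes with the less negative charge on O1 at the transition state; in six further pairs the barrier differs though that charge does not.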